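I start from the drawing: `c1ccc([CH:8]=[N+:9]=[N-:7])cc1.N#CC[C:2]#[CH:4]>>N#CC[C:2]1=[CH:4][N:7]=[N:9][C@H:8]1c1ccccc1`. On the left, C8 carries a phenyl ring and one hydrogen. It is bonded to N9, and N9 is bonded to the terminal N7. N9 bears the positive formal charge and N7 the negative one. In the alkyne, C4 is the end carbon and carries one hydrogen. C2 carries a methylene group, and that methylene carries the cyano group. So the phenyl group sits directly on a reacting carbon, and the cyano group sits on the methylene next to a reacting carbon.

Now the right side. C8 is bonded to C2, and N7 is bonded to C4. Two bonds form: C8-C2 and N7-C4. C8-N9 drops to a single bond. C2-C4 is triple on the left and double on the right. The cyano group is drawn alike on both sides.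

The step drawn here, read from left to right, is a 1,3-dipolar cycloaddition of a diazo compound to an alkyne.

I turn to the saddle point. It has the reacting atoms in a ring of five atoms. That saddle point and the minima on both sides were optimised at B3LYP-D3(BJ)/def2-SVP, in the gas phase. Every other level here is a single point on those structures. So I have three questions. How high is the barrier at each level? How far does each level stand from the geometry's own? What reaction energy comes with each?

Unless something else is named, barriers are counted from the separated molecules and given in electronic energy, in the gas phase, at B3LYP-D3(BJ)/def2-SVP. I begin with the geometry's own level. The calculation gives a 9.0 kcal/mol barrier in electronic energy above the separated molecules at B3LYP-D3(BJ)/def2-SVP in the gas phase. For the whole step I write down a reaction energy that comes to -52.0 kcal/mol in electronic energy between the separate, relaxed molecules of the two sides at B3LYP-D3(BJ)/def2-SVP in the gas phase.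

Now the single points, one at a time. The next level brings a 10.7 kcal/mol barrier in electronic energy above the separated molecules at M06-2X/6-31G(d)//B3LYP-D3(BJ)/def2-SVP in the gas phase. With B3LYP-D3(BJ)/def2-SVP as the reference, M06-2X/6-31G(d)//B3LYP-D3(BJ)/def2-SVP gives a barrier, counted from the separated molecules, that is 1.7 kcal/mol higher, in electronic energy in the gas phase. The whole step there carries a reaction energy that comes to -57.7 kcal/mol in electronic energy between the separate, relaxed molecules of the two sides at M06-2X/6-31G(d)//B3LYP-D3(BJ)/def2-SVP in the gas phase.

I write that down and go on. The following level brings a 12.5 kcal/mol barrier in electronic energy above the separated molecules at ωB97M-V/def2-TZVP//B3LYP-D3(BJ)/def2-SVP in the gas phase. With B3LYP-D3(BJ)/def2-SVP as the reference, ωB97M-V/def2-TZVP//B3LYP-D3(BJ)/def2-SVP gives a barrier, counted from the separated molecules, that is 3.5 kcal/mol higher, in electronic energy in the gas phase. For the whole step I note a reaction energy that comes to -55.5 kcal/mol in electronic energy between the separate, relaxed molecules of the two sides at ωB97M-V/def2-TZVP//B3LYP-D3(BJ)/def2-SVP in the gas phase.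

One level remains. It brings a 14.7 kcal/mol barrier in electronic energy above the separated molecules at ωB97X-D/def2-TZVP//B3LYP-D3(BJ)/def2-SVP in the gas phase. With B3LYP-D3(BJ)/def2-SVP as the reference, ωB97X-D/def2-TZVP//B3LYP-D3(BJ)/def2-SVP gives a barrier, counted from the separated molecules, that is 5.7 kcal/mol higher, in electronic energy in the gas phase. The whole step there carries a reaction energy that comes to -54.1 kcal/mol in electronic energy between the separate, relaxed molecules of the two sides at ωB97X-D/def2-TZVP//B3LYP-D3(BJ)/def2-SVP in the gas phase.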